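In `Br[C:2]([CH:6]=[CH2:7])=[CH2:9].Brc1ccc(C[CH:4]=[O:1])cc1>>Brc1ccc(C[C@@H:4]2[CH2:7][CH:6]=[C:2](Br)[CH2:9][O:1]2)cc1` two bonds have to be made, C7-C4 and C9-O1. Neither molecule gives up an atom, so what else has to be undone must be read off the drawing. C4-O1 drops to a single bond, C7-C6 drops to a single bond, C2-C9 drops to a single bond, and C6-C2 rises to a double bond. The bromine atom stays on C2, and the methylene group that carries the bromoarene stays on C4. The product holds a six-membered ring of C2, C6, C7, C4, O1 and C9.

The step drawn here, read from left to right, is a hetero-Diels-Alder reaction of a diene with a heterodienophile.

What has to be known about the path? To begin with, where its structures come from: the saddle point and the minima on both sides were optimised at B3LYP-D3(BJ)/def2-SVP, and each other level named here is a single point on those geometries. At that saddle point the reacting atoms form a ring of six atoms, and the shape is exo.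

Two questions stay open. How high is the barrier at each level, and how far apart do the levels place it? And what is the reaction energy at each?

Unless something else is named, an energy here is an electronic energy at B3LYP-D3(BJ)/def2-SVP in the gas phase and a barrier is counted from the separated molecules. The calculation finds a barrier of 19.3 kcal/mol above the separated molecules, in electronic energy at B3LYP-D3(BJ)/def2-SVP in the gas phase. The step carries a -29.8 kcal/mol reaction energy between the separate, relaxed molecules of the two sides, in electronic energy at B3LYP-D3(BJ)/def2-SVP in the gas phase.

Does that height belong to these structures alone, or to the level as well? The sceptic sends the same geometries to B3LYP/6-31G(d), which shares its functional name with the reference and has another basis set. This single point brings a barrier of 26.9 kcal/mol above the separated molecules, in electronic energy at B3LYP/6-31G(d)//B3LYP-D3(BJ)/def2-SVP in the gas phase. On the product side stands a -23.5 kcal/mol reaction energy between the separate, relaxed molecules of the two sides, in electronic energy at B3LYP/6-31G(d)//B3LYP-D3(BJ)/def2-SVP in the gas phase. With B3LYP-D3(BJ)/def2-SVP as the reference, B3LYP/6-31G(d)//B3LYP-D3(BJ)/def2-SVP gives a barrier, counted from the separated molecules, that is 7.6 kcal/mol higher, in electronic energy in the gas phase.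

Next in line is another functional with another basis set, PBE0-D3(BJ)/def2-TZVP. What height does it give the saddle point, and how far is that from the reference? Here the answer is a barrier of 20.3 kcal/mol above the separated molecules, in electronic energy at PBE0-D3(BJ)/def2-TZVP//B3LYP-D3(BJ)/def2-SVP in the gas phase. For the whole step there is a -33.0 kcal/mol reaction energy between the separate, relaxed molecules of the two sides, in electronic energy at PBE0-D3(BJ)/def2-TZVP//B3LYP-D3(BJ)/def2-SVP in the gas phase. With B3LYP-D3(BJ)/def2-SVP as the reference, PBE0-D3(BJ)/def2-TZVP//B3LYP-D3(BJ)/def2-SVP moves the barrier, counted from the separated molecules, by no more than 1.0 kcal/mol, in electronic energy in the gas phase: the two values count as about the same.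

One level remains, ωB97X-D/def2-TZVP, and the same questions go to it. The saddle point now stands at a barrier of 26.1 kcal/mol above the separated molecules, in electronic energy at ωB97X-D/def2-TZVP//B3LYP-D3(BJ)/def2-SVP in the gas phase. The two sides of the step are separated by a -29.1 kcal/mol reaction energy between the separate, relaxed molecules of the two sides, in electronic energy at ωB97X-D/def2-TZVP//B3LYP-D3(BJ)/def2-SVP in the gas phase. With B3LYP-D3(BJ)/def2-SVP as the reference, ωB97X-D/def2-TZVP//B3LYP-D3(BJ)/def2-SVP gives a barrier, counted from the separated molecules, that is 6.8 kcal/mol higher, in electronic energy in the gas phase.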